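Two bonds have to be made and one broken in `Fc1ccc([C:6]#[CH:5])cc1.C[B:7](Cl)[Cl:9]>>C[B:7](Cl)/[C:6](c1ccc(F)cc1)=[CH:5]\[Cl:9]`: C6-B7 and C5-Cl9 form, and B7-Cl9 breaks. C5 carries the terminal hydrogen and C6 the fluorophenyl ring. B7 carries a methyl group and two chlorines, and Cl9 is the one that moves over to C5. C6-C5 is drawn triple on the left and double on the right. In the drawn product, B7 and Cl9 stand on the same side of that double bond. The step drawn here, read from left to right, is a haloboration of an alkyne, boron and the halogen adding to one side over four centres.

Where do the structures behind the energies come from? The saddle point and the minima on both sides were optimised at B3LYP-D3(BJ)/def2-SVP in gas phase. Every other level named below is a single point on those structures.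

How high is the saddle point at the level that located it? Unless something else is named, barriers are counted from the separated molecules and given in electronic energy, in the gas phase, at B3LYP-D3(BJ)/def2-SVP. The step has a barrier of 16.8 kcal/mol above the separated molecules, in electronic energy at B3LYP-D3(BJ)/def2-SVP in the gas phase.

What do the other levels give for the same saddle point? The single point with the same basis set comes to a barrier of 25.6 kcal/mol above the separated molecules, in electronic energy at B3LYP/def2-SVP//B3LYP-D3(BJ)/def2-SVP in the gas phase. The second single point, with a different functional and a different basis set, comes to a barrier of 20.2 kcal/mol above the separated molecules, in electronic energy at ωB97M-V/def2-TZVP//B3LYP-D3(BJ)/def2-SVP in the gas phase.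

Now the other end of the step. Does the product lie beneath the separated reactants at each of these levels, and by how much? The geometry's own level has a -15.0 kcal/mol reaction energy between the separate, relaxed molecules of the two sides, in electronic energy at B3LYP-D3(BJ)/def2-SVP in the gas phase. The first single point has a -7.5 kcal/mol reaction energy between the separate, relaxed molecules of the two sides, in electronic energy at B3LYP/def2-SVP//B3LYP-D3(BJ)/def2-SVP in the gas phase. The second single point has a -12.0 kcal/mol reaction energy between the separate, relaxed molecules of the two sides, in electronic energy at ωB97M-V/def2-TZVP//B3LYP-D3(BJ)/def2-SVP in the gas phase.

Back to the saddle point, for the last question. How far from the barrier of the optimisation does each single point stand, and in which direction? Taking them in the same order, we begin with the one on the same basis set. Set against B3LYP-D3(BJ)/def2-SVP, B3LYP/def2-SVP//B3LYP-D3(BJ)/def2-SVP raises the barrier, counted from the separated molecules, by 8.8 kcal/mol; both barriers are in electronic energy in the gas phase. Then comes the single point on the different basis set: set against B3LYP-D3(BJ)/def2-SVP, ωB97M-V/def2-TZVP//B3LYP-D3(BJ)/def2-SVP raises the barrier, counted from the separated molecules, by 3.4 kcal/mol; both barriers are in electronic energy in the gas phase.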